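`CC(=O)[C:4]#[N+:1][O-:8].c1ccc([C:7]#[CH:6])nc1`

Which bonds change in the step drawn below, and where does the step stand within its class?

An acetyl group sits on C4 and a pyridine ring on C7 in `CC(=O)[C:4]#[N+:1][O-:8].c1ccc([C:7]#[CH:6])nc1>>CC(=O)[c:4]1[n:1][o:8][cH:6][c:7]1-c1ccccn1`, and C6 carries one hydrogen. The step drawn here, read from left to right, is a 1,3-dipolar cycloaddition of a nitrile oxide to an alkyne.

On the left, `CC(=O)[C:4]#[N+:1][O-:8]` is the nitrile oxide: C4 is triply bonded to N1, which bears a formal positive charge, and N1 is singly bonded to O8, which bears a formal negative charge. Its partner `[CH:6]#[C:7]c1ccccn1` is a terminal alkyne, with C7 of the triple bond C7-C6 joined to the pyridine carbon next to the ring nitrogen. On the right stands one molecule, `CC(=O)[c:4]1[n:1][o:8][cH:6][c:7]1-c1ccccn1`, an isoxazole with a five-membered ring of C4, N1, O8, C6 and C7 and no formal charges. Two bonds are new: C4-C7 forms between the nitrile carbon and the alkyne carbon that bears the pyridine ring, and O8-C6 forms between the oxygen and the alkyne carbon that bears the hydrogen. No bond breaks as drawn. C4-N1, triple on the left, is a double bond in the ring, and so is C7-C6. The acetyl group and the pyridine ring stand on neighbouring ring atoms of the product.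

The two levels differ in how the energy is computed, not in the structures: the geometries are those of B3LYP-D3(BJ)/def2-SVP; the energies are electronic, in the gas phase; reaction energies are differences between the separate, relaxed molecules of the two sides. At M06-2X/def2-TZVP this step's reaction energy is -84.4 kcal/mol; at ωB97M-V/def2-TZVP it is -88.4 kcal/mol; that is a shift of -4.0 kcal/mol. Within the class, over 231 counted steps, the shift has a median of -4.8 kcal/mol, eight of ten from -5.4 kcal/mol to -3.9 kcal/mol; among those counted, this step lies inside that span. For a further step of this class, take 4.8 kcal/mol off its reaction energy at M06-2X/def2-TZVP to estimate the one at ωB97M-V/def2-TZVP; 0.9 kcal/mol is the margin, that span's farthest reach from its median; the margin is on the shift between the two levels alone, not on how accurate either level is. Applied to this step, the rule turns -84.4 kcal/mol into -89.2 kcal/mol (less 4.8 kcal/mol), against -88.4 kcal/mol at ωB97M-V/def2-TZVP, a gap of 0.8 kcal/mol, inside the margin.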